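`CC(C)[C:5]1=[CH:8][CH2:11][CH:3]=[C:7](C)[CH2:1]1`

The bonds at stake are H11-H1, H11-C11 and C1-H1, read off the reaction `CC(C)[C:5]1=[CH:8][CH2:11][CH:3]=[C:7](C)[CH2:1]1>>CC(C)[c:5]1[cH:8][cH:11][cH:3][c:7](C)[cH:1]1.[H][H]`. As drawn, from left to right, this step is a loss of dihydrogen from a cyclohexa-1,4-diene to an arene. The reactant `C[C:7]1=[CH:3][CH2:11][CH:8]=[C:5](C(C)C)[CH2:1]1` is a six-membered carbon ring whose atoms run C5, C8, C11, C3, C7, C1, with C1 bonded back to C5. C5-C8 and C3-C7 are its two double bonds. C11 and C1 are its two methylene carbons, opposite each other in the ring, and each carries two hydrogens: H11 is the one that leaves C11, H1 the one that leaves C1. The neighbours of C11 are C8 and C3, each with one hydrogen. The neighbours of C1 are C5, which bears the isopropyl group, and C7, which bears the methyl group. The product side has two molecules. One is dihydrogen `[H][H]`, held by the new H11-H1 bond. The other is the arene `C[c:7]1[cH:3][cH:11][cH:8][c:5](C(C)C)[cH:1]1`, a benzene ring with the isopropyl group on C5, the methyl group on C7, and C1 between them. H11-C11 and C1-H1 are gone, leaving one hydrogen each on C11 and C1. C11-C3, C11-C8, C7-C1 and C1-C5, drawn single in the diene, are ring bonds of the arene, as are C5-C8 and C3-C7. Electronic energies in the gas phase are used throughout; the geometries come from B3LYP-D3(BJ)/def2-SVP and stay the same at both levels; reaction energies are differences between the separate, relaxed molecules of the two sides. The reaction energy of this step is -1.7 kcal/mol at B3LYP/def2-SVP, -0.3 kcal/mol at B3LYP-D3(BJ)/def2-SVP: the reaction energy shifts by +1.4 kcal/mol. Over 117 counted steps of this class, the shift has its median at +1.3 kcal/mol; +1.2 kcal/mol to +1.9 kcal/mol holds eight of ten; this step is among those counted and lies inside that span. With a further step of this class in hand, the class's rule gives its reaction energy at B3LYP-D3(BJ)/def2-SVP as the one at B3LYP/def2-SVP plus 1.3 kcal/mol, give or take 0.6 kcal/mol (how far the span above reaches from its median); such a margin covers the move from one level to the other and says nothing of the error left at the second. On this step: -1.7 kcal/mol plus 1.3 kcal/mol gives -0.4 kcal/mol, where B3LYP-D3(BJ)/def2-SVP gives -0.3 kcal/mol, 0.1 kcal/mol away, inside the margin.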